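Faced with `F[C:9]([CH:5]=[CH2:6])=[CH2:7].CC/[CH:3]=[N:2]/C>>CC[C@H:3]1[CH2:7][C:9](F)=[CH:5][CH2:6][N:2]1C`, the forecaster reasoned that the ethyl and methyl groups would give the carbon-nitrogen double bond no activation. The step drawn here, read from left to right, is a hetero-Diels-Alder reaction of a diene with a heterodienophile. Partner A is `[CH2:6]=[CH:5][C:9](=[CH2:7])F`, which bears C5, C6, C7 and C9, and partner B is `CC/[CH:3]=[N:2]/C`, which bears N2 and C3. The drawing can be read atom by atom. C9 bears the fluorine and is bonded to C5 and C7, and C5 is bonded to C6, so C7 and C6 are the two ends of the diene. C3 bears the ethyl group and N2 bears the methyl group, and these two atoms are joined by the carbon-nitrogen double bond. Two bonds form, C7-C3 and C6-N2, and the product holds a ring of six atoms: N2, C3, C7, C9, C5 and C6. In that ring C9-C5 rises to a double bond, while C7-C9, C5-C6 and C3-N2 each drop to a single bond.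

The forecaster argued that the fluorine on C9 would donate a lone pair into the diene and raise the nucleophilicity of C7. C3 was thought to be the electrophilic atom of the double bond, and the lone pair on N2 should make N2 a poor acceptor of a new bond. Pairing C7 with C3 should make C7-C3 the shorter forming bond at the transition state, and C6-N2 should stay the longer one. The forecaster judged that the diene would also have to pay for adopting its cisoid form. With neither partner activated, the barrier should lie in the range of thermal reactions between unactivated partners. Both forming bonds should still be extended relative to their final lengths, so the transition state was expected to be central on the path.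

The calculation starts from the saddle point itself. Its reacting atoms form a ring of six atoms, and the arrangement is endo, with the ethyl group as the reference group. For the new bond to C3, the product holds C7-C3 at 1.55 Å at the product end of the path, and the optimised transition state has C7-C3 at 2.24 Å at the transition state. The forecast of 2.12 Å for C7-C3 turned out 0.12 Å too short, which counts as a hit. The other new bond joins C6 to N2, with C6-N2 at 1.46 Å at the product end of the path in the product and C6-N2 at 2.03 Å at the transition state in the optimised transition state. The forecast of 2.38 Å for C6-N2 turned out 0.35 Å too long. The guess that C7-C3 would be the shorter forming bond does not hold: C6-N2 is the shorter one at the transition state.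

How far have the two new bonds come? Bond orders are Wiberg bond orders in the IAO basis and charges are IAO charges, at B3LYP-D3(BJ)/def2-SVP. The optimised structure has a C7-C3 bond order of 0.36 at the transition state and a C6-N2 bond order of 0.45. C7-C3 has covered 37% of the way to its product bond order, and C6-N2 has covered 43% of the way to its product bond order. On average the two forming bonds stand at 40% of their change in bond order. On the place of the saddle point along the path, the blind forecast that the transition state would be central holds: the saddle point is central. Along the path the bonds change in one stage. Within partner A the structure shows a C9-C5 bond order of 1.36 at the transition state, a C7-C9 bond order of 1.44 and a C5-C6 bond order of 1.44. Within partner B it shows a C3-N2 bond order of 1.51. Charge between the partners is the next matter, and the structure carries a net charge of -0.02 e on partner A at the transition state and a net charge of 0.02 e on partner B at the transition state. On C6 the path runs from -0.26 e on C6 at the reactant end of the path to -0.17 e on C6 at the transition state.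

Energies come next. The setting, unless another is named: electronic energy, ωB97M-V/def2-TZVP//B3LYP-D3(BJ)/def2-SVP, the gas phase, with a barrier measured from the separated molecules. What do the separate partners offer in their frontier orbitals? Partner A has the HOMO of partner A at -6.6 eV at B3LYP-D3(BJ)/def2-SVP and the LUMO of partner A at -1.3 eV at B3LYP-D3(BJ)/def2-SVP. Partner B has the HOMO of partner B at -6.7 eV at B3LYP-D3(BJ)/def2-SVP and the LUMO of partner B at 0.0 eV at B3LYP-D3(BJ)/def2-SVP. The gap from the HOMO of partner A to the LUMO of partner B at B3LYP-D3(BJ)/def2-SVP, 6.7 eV, is larger than the gap from the HOMO of partner B to the LUMO of partner A at B3LYP-D3(BJ)/def2-SVP, 5.4 eV. The next question is what each partner pays to reach its shape at the saddle point. The electronic distortion energy of partner A at B3LYP-D3(BJ)/def2-SVP in the gas phase, 26.0 kcal/mol, is larger than that of partner B, 10.8 kcal/mol. The 26.0 kcal/mol of electronic energy to distort partner A, the 10.8 kcal/mol of electronic energy to distort partner B and the electronic interaction energy of -16.7 kcal/mol between them add up to the barrier of 20.1 kcal/mol in electronic energy above the separated molecules at B3LYP-D3(BJ)/def2-SVP in the gas phase. Two continuum media give a view beyond the isolated molecules. Going from the gas phase to the SMD (solvation model based on density) continuum model of toluene at B3LYP-D3(BJ)/def2-SVP, in electronic energy, moves the barrier, counted from the separated molecules, by 0.2 kcal/mol: the two values count as about the same. Going from the gas phase to a conductor-like polarizable continuum model of acetonitrile at B3LYP-D3(BJ)/def2-SVP, in electronic energy, raises the barrier, counted from the separated molecules, by 1.1 kcal/mol. The whole step, from both molecules to the ring, comes to a -32.6 kcal/mol reaction energy between the separate, relaxed molecules of the two sides, in electronic energy at ωB97M-V/def2-TZVP//B3LYP-D3(BJ)/def2-SVP in the gas phase. What remains is the height of the climb from the separated molecules. One set of structures, the saddle point and the minima on both sides as optimised at B3LYP-D3(BJ)/def2-SVP, gives a barrier in electronic energy above the separated molecules in the gas phase of 20.1 kcal/mol at B3LYP-D3(BJ)/def2-SVP, 25.0 kcal/mol at M06-2X/def2-TZVP, 20.7 kcal/mol at PBE0-D3(BJ)/def2-TZVP, 23.3 kcal/mol at ωB97X-D/def2-SVP and 25.9 kcal/mol at ωB97M-V/def2-TZVP. The blind forecast of 27.5 kcal/mol for the barrier in electronic energy above the separated molecules at ωB97M-V/def2-TZVP//B3LYP-D3(BJ)/def2-SVP in the gas phase turned out 1.6 kcal/mol too high, which counts as a hit.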